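Let us put the step on the board: `C/[N:2]=[C:4](C)/[CH:9]=[C:3](/Br)[CH3:6]>>C[NH:2]/[C:4](C)=[CH:9]\[C:3](Br)=[CH2:6]`.

We read the left side atom by atom. N2 carries a methyl group and is double-bonded to C4. C4 carries a second methyl group and is joined to C9, which bears one hydrogen. C9 is double-bonded to C3, and C3 carries a bromine atom and the methyl carbon C6, with H6 among its hydrogens. On the right, the former H6 stands on N2. So H6-C6 breaks and H6-N2 forms; C6-C3 rises to a double bond, C3-C9 drops to a single bond, C9-C4 rises to a double bond and C4-N2 drops to a single bond. The step drawn here, read from left to right, is a [1,5] sigmatropic shift of hydrogen from a methyl group, cis to the imine carbon and facing the lone pair of nitrogen, to the nitrogen of a 1-azadiene, giving a dienamine.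

We have the saddle point and the minima on both sides from an optimisation at B3LYP-D3(BJ)/def2-SVP in the gas phase; every other level here is a single point on those geometries. How high does the saddle point stand above the reactant at each level? And where does the product land relative to the reactant?

The setting, unless another is named: electronic energy, B3LYP-D3(BJ)/def2-SVP, the gas phase, with a barrier measured from the reactant at its lowest located minimum. To begin, the calculation finds a 21.6 kcal/mol barrier at B3LYP-D3(BJ)/def2-SVP in the gas phase, in electronic energy, above the reactant at its lowest located minimum. Single points on those geometries give a 22.1 kcal/mol barrier at B3LYP/def2-SVP//B3LYP-D3(BJ)/def2-SVP in the gas phase, in electronic energy, above the reactant at its lowest located minimum. The third level in our line gives a 24.9 kcal/mol barrier at M06-2X/def2-TZVP//B3LYP-D3(BJ)/def2-SVP in the gas phase, in electronic energy, above the reactant at its lowest located minimum.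

Now the product against the reactant. For the optimised minima, the calculation has a 0.8 kcal/mol reaction energy at B3LYP-D3(BJ)/def2-SVP in the gas phase, in electronic energy, between the reactant and the product, each at its lowest located minimum. Single points on those minima give a 1.2 kcal/mol reaction energy at B3LYP/def2-SVP//B3LYP-D3(BJ)/def2-SVP in the gas phase, in electronic energy, between the reactant and the product, each at its lowest located minimum. The third level in our line gives a 0.0 kcal/mol reaction energy at M06-2X/def2-TZVP//B3LYP-D3(BJ)/def2-SVP in the gas phase, in electronic energy, between the reactant and the product, each at its lowest located minimum.

Which way does each barrier shift against the geometry's own level, and by how much? We take the dispersion term to begin with. At B3LYP-D3(BJ)/def2-SVP, in electronic energy, the D3(BJ) dispersion term moves the barrier, counted from the reactant at its lowest located minimum, by 0.5 kcal/mol: the two values count as about the same. What about the third level in our line? Going from B3LYP-D3(BJ)/def2-SVP to M06-2X/def2-TZVP//B3LYP-D3(BJ)/def2-SVP, in electronic energy in the gas phase, raises the barrier, counted from the reactant at its lowest located minimum, by 3.3 kcal/mol.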